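`CC[C-:3]([N+:1](C)=[CH2:10])[CH:6]=[C:7](C)[CH3:2]>>CC/[C:3]([N:1](C)[CH3:10])=[CH:6]/[C:7](C)=[CH2:2]`

`C[N+:1](=[CH2:10])[C-:3](CC#N)[CH:6]=[C:7](C)[CH3:2]>>C[N:1]([CH3:10])/[C:3](CC#N)=[CH:6]\[C:7](C)=[CH2:2]`

As drawn, from left to right, either reaction is a [1,6] shift of hydrogen from a methyl group, cis to the dipole on the far carbon of the vinyl group, to the methylene end of a vinyl azomethine ylide, giving an N-methyl-1-aminodiene.

One group separates the two structures: C3 carries an ethyl group in the ethyl member and a cyanomethyl group, a methylene bearing a cyano group, in the cyanomethyl member. Everything else in the drawings is the same. Each starting molecule is an ylide with a formal positive charge on N1 and a formal negative charge on C3. N1 also bears a methyl group and is double-bonded to the methylene carbon C10. C3 is joined to N1 and to the vinyl carbon C6, and C6 is double-bonded to C7, which bears two methyl groups. One of those methyl groups is C2, and it holds the hydrogen H2. In both members H2-C2 breaks and H2-C10 forms. C7-C6 drops to a single bond, and N1-C10 drops to a single bond. C2-C7 rises to a double bond, and C6-C3 rises to a double bond. The changed group sits on C3, one end of C6-C3, two bonds from C10 and three from C2. Each product is a neutral diene: N1 stays on C3 and carries two methyl groups, one of them C10, and C7 keeps its remaining methyl group.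

The two barriers have the same kind of zero: the reactant at its lowest located minimum; no structure is optimised anew in the solvent model: the geometries are the gas-phase ones; electronic energy and the level B3LYP-D3(BJ)/def2-SVP apply to every barrier here; two barriers that lie 1.0 kcal/mol or less apart count as too close to call.

In the gas phase, the ethyl member has a barrier of 5.7 kcal/mol and the cyanomethyl member one of 7.2 kcal/mol: the two lie 1.5 kcal/mol apart, and the ethyl member has the lower barrier.

The barriers in a conductor-like polarizable continuum model of toluene are 5.5 kcal/mol for the ethyl member and 7.4 kcal/mol for the cyanomethyl member; the gap is 1.9 kcal/mol, and the lower barrier is the ethyl member's.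

The change from the gas phase to the conductor-like model of toluene moves the ethyl member's barrier by -0.2 kcal/mol and the cyanomethyl member's by +0.2 kcal/mol: the gap (the cyanomethyl member's barrier less the ethyl member's) goes from +1.5 kcal/mol to +1.9 kcal/mol and so moves by 0.4 kcal/mol.

Over 80 counted pairs, made of 81 reactions of this class, barriers move by 0.2 kcal/mol in the median, gaps by 0.2 kcal/mol, each taken without its sign; in eight of ten pairs the gap moves by 0.3 kcal/mol at most; where the gap is called in the gas phase, in 42 pairs, the order holds in the conductor-like model of toluene in 41, turns in none and is too close to call in 1; this pair is among those counted.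

Where a further pair of the class comes in, take the gap in the gas phase as the estimate of the gap in the conductor-like model of toluene, usually to within 0.3 kcal/mol; a barrier by itself moves by 0.2 kcal/mol in the median, no further than a gap (0.2 kcal/mol); these numbers are on the change of medium alone, not on how true the continuum model is.

The gap of this pair moves by 0.4 kcal/mol, which lies beyond the 0.3 kcal/mol that covers eight cases of ten; the order of the two holds, with the ethyl member the lower in the gas phase as in the conductor-like model of toluene.

How often such an estimate holds was counted on some computed cases of the class; for further cases it may hold less often.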